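The step under discussion is `[CH:3]#[N+:6][NH-:9].c1csc([CH:4]=[O:8])c1>>c1csc([C@@H:4]2[NH:9][N:6]=[CH:3][O:8]2)c1`. Partner A is `[CH:3]#[N+:6][NH-:9]`, which bears C3, N6 and N9, and partner B is `[O:8]=[CH:4]c1cccs1`, which bears C4 and O8. C4 is the carbon of a formyl group: it bears one hydrogen, is double-bonded to O8 and sits directly on a thiophene ring. C3 is a terminal carbon with one hydrogen and is triple-bonded to N6, which carries the formal positive charge. N9, attached to N6, carries the formal negative charge and one hydrogen. As drawn, from left to right, this step is a 1,3-dipolar cycloaddition of a nitrile imine to a carbonyl group.

The drawing fixes the connectivity of the change. Two bonds form, C3-O8 and N9-C4, and a five-membered ring closes through C3, O8, C4, N9 and N6. O8-C4 drops to a single bond, and C3-N6 is drawn as a double bond in the product. The drawing leaves several questions open. How far has each new bond come at the transition state, and where does that structure lie between reactant and product? Which partner gives electrons? What does it cost to bend each partner into shape, how high is the barrier, and where does the step end?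

Consider the geometry of the saddle point. The optimised structure has 2.03 Å for C3-O8 and 2.19 Å for N9-C4 at the transition state, set against C3-O8 at 1.37 Å at the product end of the path and N9-C4 at 1.49 Å. For the electronic description, bond orders are Wiberg bond orders in the IAO basis and charges are IAO charges, at B3LYP-D3(BJ)/def2-SVP. The two new contacts carry C3-O8 with a bond order of 0.29 at the transition state and N9-C4 with a bond order of 0.30. Expressed as progress, C3-O8 stands at 28% of its change in bond order, and N9-C4 stands at 30% of its change in bond order. N9-C4 and C3-O8 are about equally far along at the transition state. Among the bonds already present, the same structure shows C3-N6 with a bond order of 2.16 at the transition state, O8-C4 with a bond order of 1.54 and N6-N9 with a bond order of 1.39. This is an early transition state, and the path has a single stage.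

The direction of electron flow comes next. In the calculation, partner A has given up 0.13 e of charge at the transition state, and partner B has taken up 0.13 e of charge at the transition state. Turning to the frontier orbitals, the gap from the HOMO of partner B to the LUMO of partner A at B3LYP-D3(BJ)/def2-SVP, 6.4 eV, is larger than the gap from the HOMO of partner A to the LUMO of partner B at B3LYP-D3(BJ)/def2-SVP, 4.5 eV.

The remaining questions concern energy. Here, energies are given in electronic energy at ωB97M-V/def2-TZVP//B3LYP-D3(BJ)/def2-SVP in the gas phase, unless something else is named, and a barrier is counted from the complex of the two partners. On the cost of reaching the saddle-point shapes, the electronic distortion energy of partner A at B3LYP-D3(BJ)/def2-SVP in the gas phase, 17.9 kcal/mol, is larger than that of partner B, 5.2 kcal/mol. Opposite these costs stands an electronic interaction energy of -16.8 kcal/mol between the two distorted partners at the transition state at B3LYP-D3(BJ)/def2-SVP in the gas phase.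

How high, then, is the climb? For this step the calculation finds an 11.8 kcal/mol barrier in electronic energy above the complex of the two partners at ωB97M-V/def2-TZVP//B3LYP-D3(BJ)/def2-SVP in the gas phase. The path ends with a -47.9 kcal/mol reaction energy in electronic energy between the minima at the two ends of the path at ωB97M-V/def2-TZVP//B3LYP-D3(BJ)/def2-SVP in the gas phase.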